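`N#[C:6][CH2:5][C:7](=O)[NH2:2]`

The bonds that change lie in a ring of four atoms, N2, C6, C5 and C7, and this ring is the frame of the whole step. In the reactant `N#[C:6][CH2:5][C:7](=O)[NH2:2]` three of its four edges are already bonds. C7 is the carbonyl carbon of the amide group and carries the amino nitrogen N2. C7 is also joined to the methylene carbon C5, and C5 in turn carries C6, the carbon of the cyano group. Only the edge between N2 and C6 is open in the drawn structure. The products are `O=[C:7]=[CH2:5]` and `N#[C:6][NH2:2]`. In the one, C5 and C7 stay joined and keep the oxygen atom on C7. In the other, the amino nitrogen sits on the cyano carbon.

Reading the two sides against each other gives the list of changes. N2-C6 forms. C5-C6 breaks. N2-C7 breaks. The remaining edge of the ring, C7-C5, is drawn single in the reactant and double in the product, so it rises to a double bond. The cyano group thus passes from carbon to nitrogen while the amino group leaves the carbonyl carbon, and one molecule becomes two.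

Several questions stay open once the structures have been read. How long are the three bonds at the start of the stretch in which they change, and what is the energy there? Where on that stretch does the transition state lie? How high is the barrier? Where do the atoms stand at the product end?

Two conventions are needed on the way. For the energies, the level is B3LYP-D3(BJ)/def2-SVP in the gas phase and the energies are given in electronic energy, unless something else is named; a barrier is counted from the minimum at the reactant end of the path. For the bonds, charges are IAO charges and bond orders are Wiberg bond orders in the IAO basis.

The place to look at the reactant end is the open edge of the ring, set beside the two bonds that are to be given up: the calculation gives that at 2% of the stretch of the path in which the bonds change the electronic energy at B3LYP-D3(BJ)/def2-SVP in the gas phase is 26.6 kcal/mol above the minimum at the reactant end of the path, with N2-C6 at 2.25 Å (bond order 0.05), C5-C6 at 1.48 Å (1.04), N2-C7 at 1.40 Å (1.11).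

Next comes the top of the path. As for its place, the transition state lies at 55% of the stretch of the path in which the bonds change. The calculation adds that judged by how far the bond changes have come, the transition state is central, and that the path has a single stage.

The height of that top is the next question. The calculation gives a barrier of 91.2 kcal/mol in electronic energy above the minimum at the reactant end of the path at B3LYP-D3(BJ)/def2-SVP in the gas phase. On the same geometries, a second level gives a barrier of 94.3 kcal/mol in electronic energy above the minimum at the reactant end of the path at ωB97M-V/def2-TZVP//B3LYP-D3(BJ)/def2-SVP in the gas phase.

What remains is the product end, where the same three edges of the ring are read once again, now with two fragments in view. According to the calculation, at 99% of the stretch of the path in which the bonds change the electronic energy at B3LYP-D3(BJ)/def2-SVP in the gas phase is 58.0 kcal/mol above the minimum at the reactant end of the path, with N2-C6 at 1.35 Å (bond order 1.16), C5-C6 at 2.60 Å (0.02), N2-C7 at 2.26 Å (0.11).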